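`CC(C)[C:8]([O:2][CH2:7][CH:9]=[CH2:1])=[S:5]>>CC(C)[C:8](=[O:2])[S:5][CH2:1][CH:9]=[CH2:7]`

`FC(F)[C:8]([O:2][CH2:7][CH:9]=[CH2:1])=[S:5]>>FC(F)[C:8](=[O:2])[S:5][CH2:1][CH:9]=[CH2:7]`

As drawn, from left to right, either reaction is a [3,3] rearrangement of an O-allylic thiono compound to the S-allylic thiolo compound, drawn as one step.

A single change separates the two structures: the group on C8 is an isopropyl group in the isopropyl member and a difluoromethyl group in the difluoromethyl member. Each reactant has C8 double-bonded to S5 and singly bonded to O2, which carries an allyl chain running through C7 and C9 to the terminal alkene carbon C1. In both reactions the S5-C1 bond forms and the O2-C7 bond breaks; C8-O2 rises to a double bond, S5-C8 drops to a single bond, C7-C9 rises to a double bond and C9-C1 drops to a single bond. The changed group stands on C8, which keeps its three neighbours; two of them, S5 and O2, each carry a bond that forms or breaks. Each product has C8 double-bonded to O2, and S5 carries the allyl chain through C1, with the alkene between C9 and C7.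

The geometries come from B3LYP-D3(BJ)/def2-SVP for both levels; the barriers are given in electronic energy, in the gas phase; the two barriers have the same kind of zero: the reactant at its lowest located minimum; which barrier is the lower is said only for gaps over 1.0 kcal/mol.

At B3LYP-D3(BJ)/def2-SVP one finds a barrier of 27.6 kcal/mol for the isopropyl member and of 26.6 kcal/mol for the difluoromethyl member; at 1.0 kcal/mol apart the two are too close to call.

At ωB97M-V/def2-TZVP the calculation gives 32.9 kcal/mol for the isopropyl member and 31.2 kcal/mol for the difluoromethyl member; the difluoromethyl member's is the lower by 1.7 kcal/mol.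

The isopropyl member's barrier moves by +5.3 kcal/mol from B3LYP-D3(BJ)/def2-SVP to ωB97M-V/def2-TZVP, the difluoromethyl member's by +4.6 kcal/mol; taken as the difluoromethyl member's barrier less the isopropyl member's, the gap is -1.0 kcal/mol at B3LYP-D3(BJ)/def2-SVP and -1.7 kcal/mol at ωB97M-V/def2-TZVP, a move of 0.7 kcal/mol.

Over 143 counted pairs, made of 121 reactions of this class, by size, the median move is 5.1 kcal/mol for a barrier and 0.4 kcal/mol for a gap, and eight gaps of ten move by 0.8 kcal/mol or less; 79 of the pairs have a gap that is called at B3LYP-D3(BJ)/def2-SVP: at ωB97M-V/def2-TZVP the order is kept in 68 of these, turned round in none and too close to call in 11; the count takes in this pair too.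

Where a further pair of the class comes in, take the gap at B3LYP-D3(BJ)/def2-SVP as the estimate of the gap at ωB97M-V/def2-TZVP, usually to within 0.8 kcal/mol; against a gap's 0.4 kcal/mol, a barrier's own median move is 5.1 kcal/mol: twice as much or more; none of these numbers says how accurate either level is.

With 0.7 kcal/mol, the move of this pair's gap lies within the allowance of 0.8 kcal/mol; at B3LYP-D3(BJ)/def2-SVP the two are too close to call; at ωB97M-V/def2-TZVP the difluoromethyl member has the lower barrier.

How often such an estimate holds was counted on some computed cases of the class; for further cases it may hold less often.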